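Student: If I quote a barrier for this fragmentation, how does the number depend on the level at which it is evaluated?

Tutor: Begin with the bonds. In `C[CH:7](C)[CH2:5][N:1](C(N)=O)[OH:2]` the hydroxyl hydrogen H2 sits on O2, and O2 is bound to N1. N1 carries the methylene carbon C5, and C5 is joined to C7, the carbon that bears the two methyl groups. To reach the products, O2-H2 breaks, C7-C5 breaks, and C7-H2 forms. The hydrogen is thus handed from oxygen to carbon while the carbon chain is cut next to the methylene group. C7 leaves with its two methyl groups and H2 as `CCC`. What remains is `[CH2:5]=[N+:1]([O-:2])C(N)=O`, in which C5-N1 rises to a double bond, N1 is drawn with a positive formal charge and O2 with a negative one. The carbamoyl group on N1 is drawn the same on both sides of the arrow. The whole step reads `C[CH:7](C)[CH2:5][N:1](C(N)=O)[OH:2]>>C[CH2:7]C.NC(=O)[N+:1]([O-:2])=[CH2:5]`.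

The saddle point and the minima on both sides of it were optimised at B3LYP-D3(BJ)/def2-SVP; each other level enters as a single point on those geometries. Now the open questions. What does leaving this level for another do to the barrier? How high is the barrier at each level? What does the reaction cost between its two end minima?

A convention comes before any energy: unless something else is named, an energy here is an electronic energy at B3LYP-D3(BJ)/def2-SVP in the gas phase, and a barrier is counted from the minimum at the reactant end of the path.

Take the shifts in the order of the level names. With the basis set kept, in electronic energy in the gas phase, the change from B3LYP-D3(BJ)/def2-SVP to B3LYP/def2-SVP//B3LYP-D3(BJ)/def2-SVP moves the barrier, counted from the minimum at the reactant end of the path, by 0.5 kcal/mol, which counts as about the same. For the remaining level, in electronic energy in the gas phase, the change from B3LYP-D3(BJ)/def2-SVP to ωB97M-V/def2-TZVP//B3LYP-D3(BJ)/def2-SVP raises the barrier, counted from the minimum at the reactant end of the path, by 6.5 kcal/mol.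

Then the barriers themselves: on the geometries optimised at B3LYP-D3(BJ)/def2-SVP, the saddle point's and those of the minima on both sides, the barrier in electronic energy above the minimum at the reactant end of the path in the gas phase comes to 64.5 kcal/mol at B3LYP-D3(BJ)/def2-SVP, 65.1 kcal/mol at B3LYP/def2-SVP and 71.0 kcal/mol at ωB97M-V/def2-TZVP.

The reaction energies are taken in the same order. At the geometry's own level the calculation finds a reaction energy in electronic energy between the minima at the two ends of the path at B3LYP-D3(BJ)/def2-SVP in the gas phase that comes to 20.0 kcal/mol. The next single point yields a reaction energy in electronic energy between the minima at the two ends of the path at B3LYP/def2-SVP//B3LYP-D3(BJ)/def2-SVP in the gas phase that comes to 18.1 kcal/mol. The remaining single point comes with a reaction energy in electronic energy between the minima at the two ends of the path at ωB97M-V/def2-TZVP//B3LYP-D3(BJ)/def2-SVP in the gas phase that comes to 25.0 kcal/mol.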